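The bonds to be made and broken are read off `F[C:8][F:5].FC(F)(F)OC[C:9]#[CH:1]>>FC(F)(F)OC[C:9]1=[CH:1][C@:8]1(F)[F:5]`: C8-C1 and C8-C9 are new, and C1-C9 drops from a triple to a double bond. As drawn, from left to right, this step is an addition of a singlet carbene to an alkyne (a cyclopropene forms).

The carbene partner, `F[C:8][F:5]`, consists of one carbon atom, C8, and two fluorine atoms, one of which carries the label F5. C8 has two neighbours in this molecule, and both of them are fluorine. The alkyne partner, `[CH:1]#[C:9]COC(F)(F)F`, is a terminal alkyne whose triple bond joins C1 and C9. C1 is the terminal carbon and carries one hydrogen atom. C9 is the internal carbon and carries a methylene group, and this methylene group is bound to the oxygen atom of a trifluoromethoxy group. The oxygen atom therefore stands two bonds from C9, and the carbon of the trifluoromethyl group stands three bonds from it. The two ends of the triple bond differ as drawn: hydrogen sits on C1, and a carbon substituent sits on C9. The new bonds from C8 thus run to two differently substituted carbons.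

In the product, `FC(F)(F)OC[C:9]1=[CH:1][C:8]1(F)[F:5]`, the atoms C1, C8 and C9 make up a three-membered ring. C8 has four neighbours there: its two fluorine atoms, C1 and C9. C1 has three neighbours: C8, C9 and its hydrogen atom. C9 also has three: C1, C8 and the methylene group. The double bond between C1 and C9 lies inside the ring, and C8 is the ring carbon that carries both fluorine atoms. F5-C8 is drawn as a single bond on both sides of the reaction. The chain that runs from the methylene group through the oxygen atom to the trifluoromethyl group is drawn the same on both sides, and it stays attached to C9. Every atom of the two partners reappears in the one product, which holds five fluorine atoms: two on C8 and three in the trifluoromethyl group.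

A bond's progress is the share made of its change in Wiberg bond order from end to end of the path; the energies, electronic, in the gas phase, at B3LYP-D3(BJ)/def2-SVP, count from the complex of the two partners. The step has a barrier of 7.5 kcal/mol and a reaction energy of -51.5 kcal/mol. The saddle point has C8-C1 at 1.98 Å (bond order 0.41) and C8-C9 at 2.56 Å (bond order 0.31). There the two forming bonds have come 35% of their way on the mean; in its class, 45 steps computed alike, the median is 26% and eight of ten lie between 18% and 31%: this step lies over the upper end of that span. These steps split at their median reaction energy, -66.8 kcal/mol: the more downhill half has its saddle points at a median of 26%, the other half at 24%: in this class the two halves do not part clearly; this step is of the less downhill half. Beside two other classes computed alike, from the most downhill on, each with its median reaction energy and the median of how far the bonds have come at its saddle points: this step's class, 45 steps: -66.8 kcal/mol, 26%; a rearrangement of an isocyanide to a nitrile, 195 steps: -19.3 kcal/mol, 61%; a Nazarov cyclisation, 34 steps: -2.8 kcal/mol, 45%.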